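`CO[C:8]1=[C:3](C(F)(F)F)[O:10][C:5](=[O:9])[C:7]1=[O:2]`

Let us start at the board with the ring as drawn. It is a five-membered ring of C8, C3, O10, C5 and C7, and O10 is its one ring oxygen. C8 carries a methoxy group and C3 carries a trifluoromethyl group, with a drawn double bond between those two carbons. C5 and C7 are neighbours, and each bears a carbonyl oxygen: O9 on C5, O2 on C7. C5 is also bonded to the ring oxygen O10.

The step in front of us is `CO[C:8]1=[C:3](C(F)(F)F)[O:10][C:5](=[O:9])[C:7]1=[O:2]>>CO[C:8]([C:3](C(F)(F)F)=[O:10])=[C:7]=[O:2].[C-:5]#[O+:9]`. The step drawn here, read from left to right, is a loss of carbon monoxide from a furan-2,3-dione to an alpha-oxoketene.

Reading the two sides against each other, we see C5 leave with O9 as carbon monoxide, so two bonds break: O10-C5 and C5-C7. In the drawn structures C8-C3 drops to a single bond, O10-C3 rises to a double bond, C7-C8 rises to a double bond and C5-O9 rises to a triple bond. The methoxy group stays on C8 and the trifluoromethyl group stays on C3. Both breaking bonds belong to C5, and that is the atom we keep our eye on.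

Let us fix our terms. For the numbers, what follows is electronic energy at B3LYP-D3(BJ)/def2-SVP in the gas phase wherever nothing else is named, with each barrier counted from the minimum at the reactant end of the path. Bond orders are Wiberg bond orders in the IAO basis and charges are IAO charges.

Now we walk the path from the reactant end, watching C5 and its bonds to O10 and C7. 3% into the stretch of the path in which the bonds change, the electronic energy at B3LYP-D3(BJ)/def2-SVP in the gas phase stands at 7.5 kcal/mol above the minimum at the reactant end of the path; O10-C5 is 1.48 Å long (bond order 0.86), C5-C7 is 1.60 Å long (0.85).

In how many stages does the path run? The path runs in one stage.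

Where does the transition state lie? The transition state lies at 51% of the stretch of the path in which the bonds change, and judged by how far the bond changes have come, the transition state is late.

How high is the climb to it? The calculation finds a barrier in electronic energy above the minimum at the reactant end of the path at B3LYP-D3(BJ)/def2-SVP in the gas phase that comes to 29.5 kcal/mol. Beside it stands a barrier in electronic energy above the minimum at the reactant end of the path at ωB97M-V/def2-TZVP//B3LYP-D3(BJ)/def2-SVP in the gas phase that comes to 28.8 kcal/mol.

What about O10-C5 and C5-C7: do they change together or one after the other? Along the path O10-C5 changes before C5-C7.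

Where along the stretch does each of the two reach the midpoint of its change? O10-C5 is half changed at 21% of the stretch of the path in which the bonds change, and C5-C7 is half changed at 47% of that stretch.

Which of the two stands further along at the transition state? O10-C5 is further along than C5-C7 at the transition state.

We stay with C5 and look once more at its links to O10 and C7. 99% into the stretch of the path in which the bonds change, the electronic energy at B3LYP-D3(BJ)/def2-SVP in the gas phase stands at 25.8 kcal/mol above the minimum at the reactant end of the path; O10-C5 is 2.55 Å long (bond order 0.06), C5-C7 is 2.68 Å long (0.06). At 99% of that stretch the path is not yet at its end: the energy there lies 4.3 kcal/mol above the minimum at the product end of the path. The whole step comes with a reaction energy in electronic energy between the minima at the two ends of the path at B3LYP-D3(BJ)/def2-SVP in the gas phase that comes to 21.5 kcal/mol.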